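What could the forecaster see? It had the drawn structures, the bonds marked to change, the level and the medium. What could it not see? Every number of the calculation stayed hidden from it. Its whole starting point was this drawing of the step: `[CH2:6]=[N+:7]=[N-:1].c1csc([C:4]#[CH:8])c1>>c1csc([C:4]2=[CH:8][N:1]=[N:7][CH2:6]2)c1`.

The step drawn here, read from left to right, is a 1,3-dipolar cycloaddition of a diazo compound to an alkyne.

Partner A is `[CH2:6]=[N+:7]=[N-:1]`, which bears N1, C6 and N7, and partner B is `[CH:8]#[C:4]c1cccs1`, which bears C4 and C8.

Which atoms meet in the drawing? In partner A, N7 stands between C6 and N1, and C6 carries two hydrogens. In partner B, C4 and C8 share a triple bond, C4 bears the thiophene ring and C8 bears a hydrogen. Two new bonds form, C6-C4 and N1-C8, and a ring of five atoms closes through C4, C8, N1, N7 and C6. C6-N7 drops to a single bond. C4-C8, drawn triple on the left, is drawn double in the product.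

How high should the barrier be? The forecaster reasoned that C6 would be the nucleophilic end of partner A and N1 the electrophilic end. It reasoned that C8 should be the friendlier site for a nucleophile. The forecaster thought that the drawn pairing of C6 with C4 would be the less matched one. The barrier should therefore sit above that of a plain addition of partner A to a simple alkyne. The forecaster thought the thiophene ring would keep the alkyne reactive, and that this would hold the barrier in check.

How long should the two new bonds be at the transition state? The forecaster reasoned that C6-C4 should be the shorter of the two because C6 was the stronger nucleophilic end. It thought the ring on C4 would offset this in part.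

What should the transition state look like as a whole? The forecaster expected both distances to be far from final bond lengths and the alkyne to be only partly bent. The forecaster concluded that the transition state should be central, neither clearly early nor late.

Now the calculation, and with it the convention for its energies. What follows is electronic energy at ωB97M-V/def2-TZVP on geometries from B3LYP-D3(BJ)/def2-SVP in the gas phase, with each barrier counted from the separated molecules, wherever nothing else is named.

How many stages does the path have? The path has a single stage.

How do the frontier orbitals of the two molecules stand? The calculation places the HOMO of partner A at -6.1 eV at B3LYP-D3(BJ)/def2-SVP and the LUMO of partner A at -1.4 eV at B3LYP-D3(BJ)/def2-SVP. Beside them come the HOMO of partner B at -6.3 eV at B3LYP-D3(BJ)/def2-SVP and the LUMO of partner B at -1.3 eV at B3LYP-D3(BJ)/def2-SVP. The gap from the HOMO of partner A to the LUMO of partner B at B3LYP-D3(BJ)/def2-SVP, 4.9 eV, and the gap from the HOMO of partner B to the LUMO of partner A at B3LYP-D3(BJ)/def2-SVP, 4.9 eV, are about the same.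

What does it cost to bring each partner into the shape it has at the saddle point? The electronic distortion energy of partner B at B3LYP-D3(BJ)/def2-SVP in the gas phase, 12.0 kcal/mol, is smaller than that of partner A, 16.7 kcal/mol. Set against those costs comes an electronic interaction energy of -15.3 kcal/mol between the two distorted partners at the transition state at B3LYP-D3(BJ)/def2-SVP in the gas phase. The 16.7 kcal/mol of electronic energy to distort partner A, the 12.0 kcal/mol of electronic energy to distort partner B and the electronic interaction energy of -15.3 kcal/mol between them add up to the barrier of 13.4 kcal/mol in electronic energy above the separated molecules at B3LYP-D3(BJ)/def2-SVP in the gas phase.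

That leaves the height the forecaster was asked about. The climb comes out as a 17.0 kcal/mol barrier at ωB97M-V/def2-TZVP//B3LYP-D3(BJ)/def2-SVP in the gas phase, in electronic energy, above the separated molecules. The blind forecast of 16.0 kcal/mol for the barrier in electronic energy above the separated molecules at ωB97M-V/def2-TZVP//B3LYP-D3(BJ)/def2-SVP in the gas phase turned out 1.0 kcal/mol too low, which counts as a hit.

The geometry of the saddle point comes next. The optimised structure has C6-C4 at 2.29 Å at the transition state. The forecast of 2.25 Å for C6-C4 turned out 0.04 Å too short, which counts as a hit.

The other new bond stands in the same structure with N1-C8 at 2.27 Å. The forecast of 2.40 Å for N1-C8 turned out 0.13 Å too long, which counts as a hit.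

For scale, the finished ring has C6-C4 at 1.50 Å at the product end of the path and N1-C8 at 1.41 Å.

How far have the bonds come at the saddle point? The charges are IAO charges and the bond orders are of Wiberg's kind, in the IAO basis, at B3LYP-D3(BJ)/def2-SVP. The bond order of C6-C4 at the transition state, 0.30, and that of N1-C8, 0.28, are about the same. C6-C4 has covered 30% of the way to its product bond order at the transition state, and N1-C8 has covered 24% of the way to its product bond order.

The bonds already present in the partners appear in the calculation with a C6-N7 bond order of 1.33, a C4-C8 bond order of 2.46 and an N7-N1 bond order of 2.30.

The two forming bonds have made 27% of their change in bond order on average. The blind forecast that the transition state would be central does not hold: the transition state is early.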